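In `CC1=CC(=O)C[C@@H]2[C@@](C)(CC[C@H](C)CC(=O)[O-:2])[C@H](C)C(=O)C[C@@]12C.C[CH2:6][Br:7]>>CC1=CC(=O)C[C@@H]2[C@@](C)(CC[C@H](C)CC(=O)[O:2][CH2:6]C)[C@H](C)C(=O)C[C@@]12C.[Br-:7]`, the carboxylate group ends an open chain attached to the ring system, and O2 bears its formal negative charge. A methylene carbon stands next to the carboxylate group, and the following chain carbon bears a methyl group. In the bromoethane, C6 is a methylene carbon that bears a methyl group and Br7. Two bonds change: O2-C6 forms and C6-Br7 breaks. The products are the ethyl ester and bromide.

The drawing shows a substitution of halide by a carboxylate.

The forecaster reasoned that the ring system would hardly interfere at the far end of a flexible chain. Charge shared over two oxygens should make the carboxylate a milder nucleophile than an alkoxide, but the forecaster reasoned that a bare anion would remain quite reactive. Bromide should be a good leaving group. The methyl group on C6 should add to the barrier, and the weak contacts between the partners should need reorganizing for back-side attack. The forecaster expected a somewhat early transition state because the step should be exothermic. The forecaster reasoned that a delocalized oxygen nucleophile would still have to approach closely. O2-C6 should then be well longer than in the ester, and C6-Br7 should be stretched.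

The saddle point has lengths of 2.07 Å for O2-C6 and 2.46 Å for C6-Br7 in the transition state, with O2-C6-Br7 at 158° at the saddle point. For the forming bond, the blind guess of 2.02 Å for O2-C6 at the saddle proved 0.05 Å too short. The guess of 2.33 Å for C6-Br7 proved 0.13 Å too short. Reference lengths for the same bonds are O2-C6 measuring 1.45 Å at the product end of the path and C6-Br7 measuring 1.98 Å at the start of the path.

GFN2-xTB supplied the Wiberg bond orders and the charges. The optimised saddle point carries a bond order of 0.31 for O2-C6 at the saddle and a bond order of 0.51 for C6-Br7. Which partner gives electrons? The substrate has given up charge at the saddle point, and the bromoethane has taken up charge at the saddle point.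

How high is the step? The neural network potential OrbMol v2 gave both geometries and energies. Numbers mean gas-phase free energy (Grimme's treatment of low modes, 1 atm and 298 K), measured from the complex of both partners, unless noted. The calculation arrives at a barrier that comes to 15.7 kcal/mol. The blind forecast of 18.0 kcal/mol for the barrier lay 2.3 kcal/mol too high. A single starting conformer lies behind the barrier. The potential was fitted to ωB97M-V/def2-TZVPD.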